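Start with the ring of atoms in which the bonds change, read off the reaction as drawn: `C[Si](C)(C)/[CH:5]=[CH:2]/[CH2:6][O:4][C:8](C(F)(F)F)=[NH:3]>>C[Si](C)(C)[C@@H:5]([CH:2]=[CH2:6])[NH:3][C:8](C(F)(F)F)=[O:4]`. Walk the ring: N3, C8, O4, C6, C2, C5, and from C5 back to N3, the one link still missing in the reactant. As drawn, from left to right, this step is a [3,3]-sigmatropic rearrangement of an allylic imidate to an amide (the Overman type).

At the saddle point the reacting atoms N3, C8, O4, C6, C2 and C5 form a ring of six atoms, a chair. Neither drawn molecule contains a ring; both are open chains.

The reactant, atom by atom. C5 and C2 are joined by a double bond, drawn trans. C5 carries the trimethylsilyl group and one hydrogen. C2 carries one hydrogen and links to C6, a methylene carbon. C6 is bonded to O4, and O4 to C8. C8 is the imidate carbon: it bears the trifluoromethyl group and has a double bond to N3, which carries one hydrogen.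

Now the changes. N3-C5 forms, a new bond between the imidate nitrogen and the alkene carbon that bears silicon. O4-C6 breaks, which takes the oxygen off the methylene carbon. The other four bonds of the ring change their order. C8-O4 rises to a double bond and N3-C8 drops to a single bond, which turns the imidate unit into the amide unit. C6-C2 rises to a double bond and C2-C5 drops to a single bond, which moves the alkene one position along the chain.

The product, read the same way. C5 is now a saturated carbon with four different substituents: the trimethylsilyl group, one hydrogen, N3, and the vinyl group made of C2 and C6. The drawn structure gives C5 a defined configuration. C6 has become the terminal methylene end of that vinyl group. N3 keeps its hydrogen and stands between C5 and the carbonyl carbon C8.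

Substituents at the reacting atoms, for later reference: the trimethylsilyl group sits on C5, one end of the new bond. The trifluoromethyl group sits on C8, which stays bonded to both N3 and O4 throughout. Beyond their ring neighbours, C2 and C6 carry hydrogen alone.

Counted from the minimum at the reactant end of the path, the energies are electronic, at B3LYP-D3(BJ)/def2-SVP in the gas phase; how far a bond has come is measured by the share made of its change in Wiberg bond order from end to end of the path. 29.6 kcal/mol up to the saddle point, -18.3 kcal/mol from end to end of the path. The saddle point in numbers: N3-C5 2.25 Å (bond order 0.29) and O4-C6 2.04 Å (bond order 0.33). At the saddle point the two forming and breaking bonds have come 47% of their way on the mean; its class, 90 steps computed alike, has a median of 45%, with eight of ten from 43% to 48%: this step lies at the upper edge of that span. Up to a reaction energy of -19.1 kcal/mol, their median, these steps make up the more downhill half, with saddle points at a median of 45%; the other half at 46%: in this class the two halves do not part clearly; this step is of the less downhill half. Three classes computed alike, in the order of their median reaction energies, each with that median and with the median of how far the bonds have come at its saddle points: 205 steps of the kind a 1,3-dipolar cycloaddition of a nitrile sulfide to an alkyne: -75.4 kcal/mol, 18%; this step's own class, 90 steps: -19.1 kcal/mol, 45%; 74 steps of the kind a loss of dinitrogen from a 2,5-disubstituted tetrazole to a nitrile imine: +20.4 kcal/mol, 68%. Of every 100 steps of this step's class 0 have the bond in N3-C5's place further along at the saddle point, 92 the one in O4-C6's place, and in 8 the two are level or no call can be made; in this step O4-C6 is the further along.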